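Which bonds have to be made and broken, by atom label, can be read from the drawing: `C[Se@@:9](=[O:7])[C@@:2]1(C=O)CCCCC[CH2:3]1>>C[Se:9][OH:7].O=C[C:2]1=[CH:3]CCCCC1`. As drawn, from left to right, this step is a selenoxide syn elimination. One bond has to be made, H3-O7, and two have to be broken, H3-C3 and C2-Se9. The reactant is built on a seven-membered carbon ring. C2, a ring carbon, bears a formyl group and the selenium atom Se9, and Se9 carries a methyl group and a double bond to O7. C3 is a ring neighbour of C2 and holds H3 and one further hydrogen. H3 passes from C3 to O7, and Se9 leaves C2, taking its methyl group and O7 with it. Se9-O7 drops to a single bond. C3-C2 rises to a double bond. One product has Se9 bonded to the methyl group and to O7, with the former H3 on O7. The other is a seven-membered ring with the double bond between C2 and C3 and the formyl group on C2. At the saddle point the reacting atoms form a ring of five atoms, s-cis: the oxygen of the carbonyl group on C2 stands on the same side of its bond to C2 as the forming double bond C3-C2. Nothing was optimised in a solvent model: the gas-phase geometries are kept, and the energy in such a model is computed on them as they are; all barriers rest on electronic energies from B3LYP-D3(BJ)/def2-SVP; each barrier stands above the reactant at its lowest located minimum. This step has a barrier of 8.5 kcal/mol in the gas phase and one of 10.6 kcal/mol in a conductor-like polarizable continuum model of acetonitrile: the change of medium shifts the barrier by +2.1 kcal/mol. Taking the 134 counted steps of the class together, the shifts centre on a median of +2.1 kcal/mol, with eight of ten inside +0.8 kcal/mol to +3.0 kcal/mol; this step, itself counted, lies within that span. Where a further step of this class comes in, to get the barrier in the conductor-like model of acetonitrile, add 2.1 kcal/mol to the one in the gas phase, the margin being 1.3 kcal/mol, the span's greatest distance from the median; no error of a continuum model is in that margin, only the spread of the shift; more than half of the median shift is margin here (1.3 kcal/mol of 2.1 kcal/mol): the direction carries to a further step, the size much less so. For the step at hand, 8.5 kcal/mol plus 2.1 kcal/mol gives 10.6 kcal/mol, the very value computed in the conductor-like model of acetonitrile, to the tenth; with nothing added the gap would be 2.1 kcal/mol. On the same geometries the more reliable ωB97M-V/def2-TZVP gives this step a gas-phase barrier of 19.7 kcal/mol.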